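What sits on the reacting atoms can be read off the drawing, `C[c:1]1o[cH:5][c:2](N)[c:8]1N>>C[C@@:1]12O[C@@H:5]1[C:2](N)=[C:8]2N`: a methyl group on C1, a hydrogen on C5, and an amino group on each of C2 and C8. Sorted by what happens to the bonds, this step stands with steps that start from one molecule, from a public data set, recomputed alike, in which likewise a carbon-carbon bond forms, an aromatic carbon-carbon bond becomes a double bond, two aromatic carbon-carbon bonds become single bonds and two aromatic carbon-oxygen bonds become single bonds. In the steps of one class the same bonds change and the same ones share an atom; the members have at most 10 non-hydrogen atoms.

What is the starting molecule? It is a furan with three substituents, its five-membered aromatic ring running from C1 through the oxygen to C5, then on to C2 and C8 and back to C1. The oxygen stands between C1 and C5, and these two carbons have no bond to each other. C2 and C8 are the adjacent ring carbons that carry the amino groups.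

Which bonds change? C1-C5 forms across the ring, between the two carbons that flank the oxygen. C1-C8 drops to a single bond, and C2-C5 drops to a single bond. C8-C2 rises to a double bond.

What is new in the product? `C[C@@:1]12O[C@@H:5]1[C:2](N)=[C:8]2N` is bicyclic: a three-membered ring of C1, the oxygen and C5 shares the new C1-C5 bond with a four-membered carbon ring of C1, C5, C2 and C8. C1 and C5 are now saturated ring-fusion carbons, drawn with defined configuration, C1 bearing the methyl group and C5 the hydrogen. C2 and C8 each bear an amino group on the new double bond.

Counted from the minimum at the reactant end of the path: electronic energies, gas phase, geometries from B3LYP-D3(BJ)/def2-SVP throughout. This step's barrier is 92.5 kcal/mol at B3LYP-D3(BJ)/def2-SVP and 90.4 kcal/mol at ωB97M-V/def2-TZVP: it moves by -2.1 kcal/mol. The 61 steps of its class computed alike show -2.3 kcal/mol in the median for that change, eight of ten between -3.2 kcal/mol and -1.2 kcal/mol: this step lies inside that span. What carries over to a next step computed alike is the barrier at B3LYP-D3(BJ)/def2-SVP plus the class's median, with an allowance of 1.1 kcal/mol, as an estimate of the barrier at ωB97M-V/def2-TZVP: it held in eight of ten or more of these steps. Taken as it is, this step's barrier at B3LYP-D3(BJ)/def2-SVP misses the one at ωB97M-V/def2-TZVP by 2.1 kcal/mol; the class's median added gives a sum of 90.2 kcal/mol, 0.2 kcal/mol away: within the allowance. This step is itself among the 61 steps counted.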